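The drawing `COC(OC)[C:7](=[O:6])[N:5](C)[SiH:1](C)C>>COC(OC)/[C:7]([O:6][SiH:1](C)C)=[N:5]\C` opens on a silicon atom, Si1, that carries two methyl groups and one hydrogen atom and is bonded to N5 of an amide. N5 has three neighbours: Si1, a methyl group and the carbonyl carbon C7. The reactant `COC(OC)[C:7](=[O:6])[N:5](C)[SiH:1](C)C` is an open-chain, uncharged molecule. C7 is doubly bonded to the carbonyl oxygen O6 and carries a dimethoxymethyl group, a single carbon that bears one hydrogen atom and two methoxy groups. The acyl side of the amide thus ends in an acetal carbon directly bonded to C7, and the nitrogen side holds a methyl group and the dimethylsilyl group.

As drawn, from left to right, this step is a 1,3-shift of a silyl group from nitrogen to oxygen.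

The reacting atoms make up a short chain, with Si1 bonded to N5, N5 to C7 and C7 to O6. Silicon changes its partner within this chain, moving between the two ends of the N5-C7-O6 unit. One bond forms and one breaks at silicon: Si1-O6 forms and Si1-N5 breaks. In the same step, the multiple bond of the drawing changes its place: N5-C7 rises to a double bond, and C7-O6 drops to a single bond.

The product `C/[N:5]=[C:7](/[O:6][SiH:1](C)C)C(OC)OC` is a silyl imidate and an isomer of the reactant. In it, O6 is singly bonded to C7 and to Si1, and N5 is doubly bonded to C7 and keeps its methyl group. Counting neighbours at each reacting atom gives a compact account of the change. N5 goes from three neighbours to two, and O6 goes from one neighbour to two. C7 has three neighbours at both ends, namely N5, O6 and the dimethoxymethyl carbon. Si1 has four at both ends: its two methyl groups, its hydrogen atom and a heteroatom of the chain. The dimethoxymethyl group, with both of its methoxy groups, is drawn alike on the two sides of the arrow, and the methyl group on N5 and the two methyl groups on Si1 are drawn alike as well.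

At B3LYP-D3(BJ)/def2-SVP in the gas phase: electronic energies, counted from the minimum at the reactant end of the path; a bond's progress is the share made of its change in Wiberg bond order between the path's two ends. The step has a barrier of 14.0 kcal/mol and a reaction energy of +2.5 kcal/mol. The saddle point in numbers: Si1-O6 1.98 Å (bond order 0.42) and Si1-N5 2.03 Å (bond order 0.46). There the two forming and breaking bonds have come 48% of their way on the mean; in its class, 162 steps computed alike, the median is 52% and eight of ten lie between 48% and 54%: this step lies at the lower edge of that span, within a point of its end. Cut in two at their median reaction energy, +4.6 kcal/mol, these steps part so: the less uphill half has its saddle points at a median of 50%, the other half at 53%: 3 points apart, the less uphill half the less far along, but step by step the tie is weak (a correlation of +0.47 between reaction energy and progress; under +0.50): in this class the two halves do not part clearly; this step is of the less uphill half. Beside two other classes computed alike, from the most downhill on, each with its median reaction energy and the median of how far the bonds have come at its saddle points: 376 steps of the kind a retro-Diels-Alder loss of dinitrogen from the bicyclic adduct of an azine and an alkene: -35.3 kcal/mol, 39%; 680 steps of the kind a 1,3-dipolar cycloaddition of a diazo compound to an alkene: -23.1 kcal/mol, 34%; this step's own class, 162 steps: +4.6 kcal/mol, 52%. Within 4 points of the median of this step's class: there lie eight of ten or more of its steps, and so much a next step of the class has to allow for. At the more reliable ωB97M-V/def2-TZVP the median reaction energy for the 1,3-dipolar cycloaddition of a diazo compound to an alkene would be about -31 kcal/mol in place of -23.1 kcal/mol.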